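What does it take to carry `C=[C:4]([NH2+:2]OC)[O-:1].[OH2:3]>>C=[C:4]([NH:2]OC)[OH:1].[OH2:3]` over its transition state?

As drawn, from left to right, this step is a proton transfer step of an addition of a nitrogen nucleophile to a heterocumulene (the proton moves in the zwitterion over one relay molecule).

Partner A is `C=[C:4]([O-:1])[NH2+:2]OC`, which bears O1, N2, C4 and H2, and partner B is `[OH2:3]`, which bears O3 and H3.

Which bonds have to change? On the left, N2 carries a positive charge and holds H2, and O1 carries a negative charge on C4. H2 has to leave N2 for O3, and H3 has to leave O3 for O1. Two bonds form, H2-O3 and O1-H3, and two break, H2-N2 and O3-H3. N2 also bears the methoxy group through its oxygen, and C4 bears the methylene end. The right side shows N2 and O1 both neutral. Two questions are open at this point. Do the two protons travel in step? And what does the passage cost?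

What does the saddle point look like? The calculation locates it with a single imaginary frequency of 1320i cm-1, and the optimised structure has 1.32 Å for H2-O3 and 1.18 Å for O1-H3 and 1.21 Å for H2-N2 and 1.25 Å for O3-H3 at the transition state. The two breaking bonds begin with H2-N2 at 1.05 Å at the reactant end of the path and O3-H3 at 0.99 Å.

How far has each proton travelled by this point? Bond orders are Wiberg bond orders in the IAO basis and charges are IAO charges, at B3LYP-D3(BJ)/ma-def2-SVP (with p functions on hydrogen). On the side of H2, H2-O3 stands at 34% of its change in bond order at the transition state and H2-N2 stands at 32% of its change in bond order. On the side of H3, O1-H3 stands at 56% of its change in bond order and O3-H3 stands at 53% of its change in bond order.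

Which proton has gone further, then? At the transition state, O1-H3 is further along than H2-O3, and at the transition state, H2-N2 is less advanced than O3-H3. Within each proton's own pair, at the transition state, H2-O3 and H2-N2 are about equally far along, and O1-H3 and O3-H3 are about equally far along at the transition state.

Where does this place the saddle point between the two ends? The four forming and breaking bonds have made 44% of their change in bond order on average at the transition state, and the transition state is central. The four bonds share a synchronicity of 0.84 at the transition state.

Which motions carry the imaginary mode? Of the stretching of the four forming and breaking bonds in the imaginary mode, O3-H3 makes up 30%. Likewise, of the stretching of the four forming and breaking bonds in the imaginary mode, O1-H3 makes up 29%.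

What becomes of the negative charge on the oxygen that receives H3? O1 carries -0.64 e on O1 at the reactant end of the path and then -0.57 e on O1 at the transition state.

Now the cost of the passage. The level is ωB97M-V/def2-TZVP//B3LYP-D3(BJ)/ma-def2-SVP (with p functions on hydrogen) in a conductor-like polarizable continuum model of water, the energies are given in free energy (low modes after Grimme, 1 atm) and a barrier is counted from the complex of the two partners, unless something else is named; the geometries were optimised in that medium too.

What does it take to bend each partner into shape? The electronic distortion energy of partner A at B3LYP-D3(BJ)/ma-def2-SVP (with p functions on hydrogen) in a conductor-like polarizable continuum model of water, 14.5 kcal/mol, is smaller than that of partner B, 27.5 kcal/mol. Set against these costs stands an electronic interaction energy of -40.3 kcal/mol between the two distorted partners at the transition state at B3LYP-D3(BJ)/ma-def2-SVP (with p functions on hydrogen) in a conductor-like polarizable continuum model of water.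

How high is the barrier? The calculation gives a barrier of 6.0 kcal/mol at ωB97M-V/def2-TZVP//B3LYP-D3(BJ)/ma-def2-SVP (with p functions on hydrogen) in a conductor-like polarizable continuum model of water, in free energy (low modes after Grimme, 1 atm), above the complex of the two partners.

And where does the step end? Beyond the saddle point comes a reaction energy of -12.1 kcal/mol at ωB97M-V/def2-TZVP//B3LYP-D3(BJ)/ma-def2-SVP (with p functions on hydrogen) in a conductor-like polarizable continuum model of water, in free energy (low modes after Grimme, 1 atm), between the minima at the two ends of the path.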